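I read the drawing before anything else. The reactant is `C[CH:7](NN[CH:1]=[O:4])[OH:9]`. C7 bears a methyl group, a hydroxyl group through O9, the hydrogen H7 and one nitrogen of a nitrogen-nitrogen unit. The other nitrogen holds the formyl group, carbon C1 double-bonded to O4. The product is `C[C:7](NN[CH2:1][OH:4])=[O:9]`. There C7 is a carbonyl carbon and C1 carries the former H7 and a hydroxyl group.

I list what has to change. C7-H7 breaks. C1-H7 forms. O9-H9 breaks. O4-H9 forms. C7-O9 rises to a double bond. C1-O4 drops to a single bond. Two hydrogens change partners, one between carbons, one between oxygens. The reacting atoms C7, H7, C1, O4, H9 and O9 make a ring of six atoms at the saddle point.

What would one guess from this alone? The forecaster reasoned that the hydrogen handed from carbon to carbon is the hard part of the step. It expected a cost for that in the absence of a metal or an acid. The forecaster thought that the methyl group on C7 would steady positive character building there, and that the nitrogens could donate toward both carbonyl-like carbons. The barrier should therefore be moderated somewhat, in the forecaster's view. The forecaster judged the exchange between the oxygens to be comparatively easy. It expected H9 to sit closer to O4 than H7 to C1, with the new oxygen-hydrogen bond the more developed of the two forming bonds.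

Now the geometry. I ask where the two hydrogens sit, and the calculation gives lengths of 1.33 Å for C1-H7 and 1.49 Å for O4-H9 and 1.48 Å for C7-H7 and 1.05 Å for O9-H9 at the transition state. On the carbon side: the forecast of 1.38 Å for C1-H7 came out 0.05 Å too long, which counts as a hit. On the oxygen side: the forecast of 1.18 Å for O4-H9 came out 0.31 Å too short.

Lengths alone do not tell me how much bonding there is. I need a convention for that: by bond order is meant the Wiberg bond order in the IAO basis, by charge the IAO charge, at B3LYP-D3(BJ)/def2-SVP on the data set's geometries. For the two forming bonds the calculation says that the bond order of C1-H7 at the transition state, 0.52, is larger than that of O4-H9, 0.23. For the two breaking bonds, the bond order of O9-H9 at the transition state, 0.63, is larger than that of C7-H7, 0.37. I turn these into shares of change. On the carbon hydrogen: C7-H7 stands at 60% of its change in bond order at the transition state, and C1-H7 stands at 56% of its change in bond order. On the oxygen hydrogen: O9-H9 stands at 23% of its change in bond order, and O4-H9 stands at 22% of its change in bond order. On the comparison of the two forming bonds: the blind forecast that O4-H9 would be further along than C1-H7 at the transition state does not hold: at the transition state, C1-H7 is further along than O4-H9.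

What is H7 like while it sits between the carbons? The calculation puts 0.04 e on H7 at the transition state, with 0.36 e on C7 and 0.18 e on C1. H9 holds 0.33 e on H9. The two carbon-oxygen bonds come next: the calculation gives C7-O9 with a bond order of 1.22 and C1-O4 with a bond order of 1.43.

Which side does the saddle point look like? As an average, on average the four forming and breaking bonds stand at 40% of their change in bond order, and by the calculation this is a central transition state.

Only now the energies. I fix the convention: the level is B3LYP-D3/TZVP in the gas phase and the energies are given in electronic energy, unless something else is named; a barrier is counted from the reactant as the data set optimised it on its own. The energies are the RGD1 data set's own, at B3LYP-D3/TZVP; the set assigned the saddle point to this reaction with a trained classifier and reports no path followed from it at a DFT level; bond orders and charges are ours, at B3LYP-D3(BJ)/def2-SVP on the data set's geometries. How high is the climb? The calculation gives a 57.9 kcal/mol barrier in electronic energy at B3LYP-D3/TZVP in the gas phase (above the reactant as the data set optimised it on its own). On that height: the blind forecast of 33.0 kcal/mol for the barrier in electronic energy at B3LYP-D3/TZVP in the gas phase (above the reactant as the data set optimised it on its own) came out 24.9 kcal/mol too low. How do the two sides compare? The calculation gives a reaction energy of -2.8 kcal/mol in electronic energy at B3LYP-D3/TZVP in the gas phase (between the molecules of the two sides, each as the data set optimised it on its own). For the way back it gives a 60.7 kcal/mol reverse barrier in electronic energy at B3LYP-D3/TZVP in the gas phase (above the product as the data set optimised it on its own).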